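In `C1CC1[S-:2].COc1ccccc1[S:6][S:4]C>>C[S:4][S:2]C1CC1.COc1ccccc1[S-:6]`, S2 carries the formal negative charge and stands on a cyclopropyl group, S4 carries a methyl group, and S6 stands on a benzene ring whose neighbouring ring carbon bears a methoxy group. Partner A is `[S-:2]C1CC1`, which bears S2, and partner B is `COc1ccccc1[S:6][S:4]C`, which bears S4 and S6. The step drawn here, read from left to right, is a thiol-disulfide exchange, in which a thiolate attacks one sulfur of a disulfide and the other sulfur leaves as a thiolate. This calculation treats one thiolate anion and one disulfide in a continuum model of the solvent, with no explicit solvent molecule and with no thiol or added base. S2 is the one sulfur of partner A, while partner B offers two sulfurs, and the drawing has S2 attack S4. The structures fix the bookkeeping: S2-S4 forms, S4-S6 breaks, and S4 keeps its methyl group throughout. Neither sulfur of partner B carries a formal charge on the left, and the formal negative charge stands on S2 on the left and on S6 on the right, so it passes from one sulfur to the other across the step. The new disulfide joins the methyl group and the cyclopropyl group through S4 and S2.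

How long are the two bonds at the saddle point? The optimised structure has S2-S4 at 2.68 Å and S4-S6 at 2.37 Å at the transition state. The two ends of the path have S4-S6 at 2.10 Å at the reactant end of the path and S2-S4 at 2.09 Å at the product end of the path. Electron sharing between the sulfurs needs a measure of its own. By bond order is meant the Wiberg bond order in the IAO basis, by charge the IAO charge, at B3LYP-D3(BJ)/ma-def2-SVP (with p functions on hydrogen). The saddle point carries an S2-S4 bond order of 0.36 at the transition state and an S4-S6 bond order of 0.60. How far has each bond come? S2-S4 has made 35% of its change in bond order, and S4-S6 has made 38% of its change in bond order. On average the two forming and breaking bonds stand at 37% of their change in bond order, and the saddle point is early.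

Which partner gives electrons on the way to that point, and which takes them up? Partner A has given up 0.37 e of charge at the transition state, and partner B has taken up 0.37 e of charge at the transition state. Sulfur by sulfur, S2 holds -0.87 e on S2 at the reactant end of the path and -0.54 e on S2 at the transition state. S4 has 0.00 e on S4 at the reactant end of the path and -0.01 e on S4 at the transition state. S6 holds 0.03 e on S6 at the reactant end of the path and -0.23 e on S6 at the transition state. Across the two partners, the gap from the HOMO of partner A to the LUMO of partner B at B3LYP-D3(BJ)/ma-def2-SVP (with p functions on hydrogen), 3.3 eV, is smaller than the gap from the HOMO of partner B to the LUMO of partner A at B3LYP-D3(BJ)/ma-def2-SVP (with p functions on hydrogen), 7.0 eV.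

The energetic side of the step comes next. What follows is free energy (harmonic, 1 M) at ωB97M-V/def2-TZVP on geometries from B3LYP-D3(BJ)/ma-def2-SVP (with p functions on hydrogen) in a conductor-like polarizable continuum model of water, with each barrier counted from the complex of the two partners, wherever nothing else is named; the geometries were optimised in that medium too. What does it cost to bend each partner into its shape at the saddle point? The electronic distortion energy of partner A at B3LYP-D3(BJ)/ma-def2-SVP (with p functions on hydrogen) in a conductor-like polarizable continuum model of water, 0.1 kcal/mol, is smaller than that of partner B, 8.4 kcal/mol. Beside these costs stands an electronic interaction energy of -10.3 kcal/mol between the two distorted partners at the transition state at B3LYP-D3(BJ)/ma-def2-SVP (with p functions on hydrogen) in a conductor-like polarizable continuum model of water. How high is the step as a whole? The calculation gives a barrier of 11.3 kcal/mol in free energy (harmonic, 1 M) above the complex of the two partners at ωB97M-V/def2-TZVP//B3LYP-D3(BJ)/ma-def2-SVP (with p functions on hydrogen) in a conductor-like polarizable continuum model of water. And where does it end? The step ends with a -6.0 kcal/mol reaction energy in free energy (harmonic, 1 M) between the minima at the two ends of the path at ωB97M-V/def2-TZVP//B3LYP-D3(BJ)/ma-def2-SVP (with p functions on hydrogen) in a conductor-like polarizable continuum model of water.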